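Which bonds have to be made and broken in `Br[c:7]1o[cH:4][cH:9][cH:6]1.CNC(=O)[CH:3]=[CH2:8]>>CNC(=O)[C@@H:3]1[C@@:7]2(Br)O[C@H:4]([CH:9]=[CH:6]2)[CH2:8]1`: C7-C3, C4-C8, and what else? As drawn, from left to right, this step is a Diels-Alder reaction. On the left you have two molecules. One is a furan, a five-membered ring of four carbons and one oxygen, with bromine on C7; the oxygen joins C7 to C4, and C6 and C9 complete the ring. The other is an acrylamide with a methyl group on its nitrogen: C3 carries the amide carbonyl, and C8 is the methylene end. On the right you have one molecule, a six-membered carbon ring of C7, C3, C8, C4, C9 and C6, with the oxygen as a bridge from C7 to C4. What is new? C7-C3 forms, and C4-C8 forms. What is gone? No atom leaves, yet C7-C6, C9-C4 and C3-C8 each drops to a single bond, while C6-C9 rises to a double bond. And what sits at the reacting atoms on the right? C7 bears the bromine, the oxygen, C6 and C3; C4 bears a hydrogen, the oxygen, C9 and C8. A reaction energy is the difference between the separate, relaxed molecules of the two sides; the geometries come from B3LYP-D3(BJ)/def2-SVP and stay the same at both levels; the comparison is of electronic energies in the gas phase. This step's reaction energy reads -15.4 kcal/mol at B3LYP-D3(BJ)/def2-SVP and -10.3 kcal/mol at B3LYP-D3(BJ)/def2-TZVP, a shift of +5.1 kcal/mol. Among the 4,069 steps counted for this class, the same change of level shifts the reaction energy by +7.6 kcal/mol in the median, by +5.0 kcal/mol to +8.9 kcal/mol in eight of ten; this step, one of those counted, lies inside that span. Given a further step of the class, the reaction energy at B3LYP-D3(BJ)/def2-TZVP is estimated as the one at B3LYP-D3(BJ)/def2-SVP plus 7.6 kcal/mol, allowing 2.6 kcal/mol, as far as that span reaches from the median; it is the shift's spread that the margin measures: how near either level comes to the true value is another matter. Applied to this step, the rule turns -15.4 kcal/mol into -7.8 kcal/mol (plus 7.6 kcal/mol); the value computed at B3LYP-D3(BJ)/def2-TZVP is -10.3 kcal/mol, a gap of 2.5 kcal/mol, inside the margin. With the geometries unchanged, a better level, ωB97M-V/def2-TZVP, gives this step a reaction energy of -19.2 kcal/mol.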